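Which bonds must be made and broken in the step `CC(=O)c1co[c:2]([N:7]=[N+:3]=[N-:8])[n:5]1>>CC(=O)c1co[c:2]2[n:7][n:3][n:8][n:5]12`, and how does this step stand among the steps of its class? As drawn, from left to right, this step is an azide-tetrazole ring closure.

N5-N8 is the one bond to be made, and no bond is broken as drawn. The reactant `CC(=O)c1co[c:2]([N:7]=[N+:3]=[N-:8])[n:5]1` is an oxazole: a five-membered ring of three carbons, one oxygen and one nitrogen, with an acetyl group on one ring carbon and an azide group on another. N5 is the ring nitrogen, bonded to C2 and to the ring carbon that bears the acetyl group. C2 stands between N5 and the ring oxygen and carries the azide group through N7. N3, the central nitrogen of that group, bears the formal positive charge, and the terminal N8 bears the formal negative charge. The new bond joins N8 to N5 and closes a ring through C2, N7, N3, N8 and N5. C2-N7, single in the reactant as drawn, gains double-bond character. The product `CC(=O)c1co[c:2]2[n:7][n:3][n:8][n:5]12` is a fused bicycle of two five-membered rings, one of them made of four nitrogens and one carbon, and it carries no formal charges as drawn. The two rings share C2-N5.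

By reaction energy is meant the difference between the reactant and the product, each at its lowest located minimum; the comparison is of electronic energies in the gas phase; the two levels differ in how the energy is computed, not in the structures: the geometries are those of B3LYP-D3(BJ)/def2-SVP. This step's reaction energy is 16.4 kcal/mol at B3LYP-D3(BJ)/def2-SVP and 10.6 kcal/mol at ωB97M-V/def2-TZVP: a shift of -5.8 kcal/mol. Among the 401 steps counted for this class, the median shift is -5.7 kcal/mol and eight of ten fall between -6.2 kcal/mol and -5.1 kcal/mol; this step, one of those counted, lies inside that span. As to a further step of the class, take 5.7 kcal/mol off its reaction energy at B3LYP-D3(BJ)/def2-SVP to estimate the one at ωB97M-V/def2-TZVP; 0.6 kcal/mol is the margin (how far that span reaches from its median); the margin tells how well the one level can stand in for the other in this class, not how accurate either is. Applied to this step, the rule turns 16.4 kcal/mol into 10.7 kcal/mol (less 5.7 kcal/mol), against 10.6 kcal/mol at ωB97M-V/def2-TZVP; the difference, 0.1 kcal/mol, is inside the margin.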